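Looking at `O=[C:9]([N:6]=[N+:4]=[N-:8])[C:2]1(c2ccc(Cl)cc2)CC1>>[N:8]#[N:4].O=[C:9]=[N:6][C:2]1(c2ccc(Cl)cc2)CC1`, which bonds change, and how high is the barrier?

C2-N6 forms, C2-C9 breaks and N6-N4 breaks: those are the three bonds that have to be made and broken, and all of them belong to the same step. Let us go through the structures atom by atom, starting on the left of the arrow. C9 is the carbonyl carbon, and it has three partners: its oxygen, the azide nitrogen N6, and C2. C2 is a quaternary carbon of a cyclopropane ring: it belongs to a three-membered ring with two methylene carbons, and it also carries a benzene ring with a chlorine para to it. The azide chain runs N6, N4, N8, and the formal charges as drawn are plus on N4 and minus on N8.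

Now the right of the arrow. N4 and N8 have left as a nitrogen molecule, and N4-N8 rises to a triple bond. N6 stays on C9 and now has C2 as its new neighbour. C9-N6 rises to a double bond, which leaves C9 with two double bonds, one to its oxygen and one to N6: the product is an isocyanate. N6 has bonds to C9 and N4 on the left and to C9 and C2 on the right. C2 has changed partner from C9 to N6. Its three other bonds, to the two ring methylenes and to the benzene ring, appear on both sides of the arrow, so the three-membered ring comes through intact as drawn. Every atom of the two products is formally neutral.

Each number in a solvent rests on single points at the gas-phase geometries, in electronic energy at B3LYP-D3(BJ)/def2-SVP, and is set against the gas phase; the barrier is counted from the minimum at the reactant end of the path; up to 0.5 kcal/mol counts as about the same. For this step the calculation gives a barrier of 37.0 kcal/mol in the gas phase. Acetonitrile lowers the barrier by 0.4 kcal/mol in the conductor-like model and raises it by 0.2 kcal/mol in SMD: both count as about the same as in the gas phase. Toluene lowers the barrier by 0.3 kcal/mol in the conductor-like model and raises it by 0.2 kcal/mol in SMD: both count as about the same as in the gas phase. Acetonitrile and toluene leave the barrier about where the other does, 0.1 kcal/mol apart, both in the conductor-like model. By charge is meant the IAO charge. The labelled atoms as drawn are the ring carbon C2, the carbonyl carbon C9 and the azide nitrogens N6, N4 and N8, and at them C2-N6 forms, C2-C9 breaks, N6-N4 breaks, C9-N6 rises to a double bond and N4-N8 rises to a triple bond. The labelled atoms bear 0.40 e less charge, whatever its sign, at the transition state than at the reactant end of the path. Take 100 steps computed alike whose labelled atoms bear over 0.10 e less charge, signs aside, at the transition state: acetonitrile in the conductor-like model lowers the barrier in 31 of them, leaves it about the same in 38 and raises it in 31; this step is among the 38 with about the same barrier; in SMD acetonitrile leaves this step's barrier about the same. With the geometries unchanged, a better level, ωB97M-V/def2-TZVP, gives this step a gas-phase barrier of 29.6 kcal/mol.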